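`[H]/N=[C:7](C)\[CH:8]=[CH:1]/[O:5]C`

A methoxy group sits on C1, and a methyl group and an imine nitrogen bearing one hydrogen sit on C7, in the reaction as drawn, `[H]/N=[C:7](C)\[CH:8]=[CH:1]/[O:5]C>>[H]/N=[C:7](/C)[O:5]C.[CH:1]#[CH:8]`. In this step, as in every member of its class, a carbon-oxygen bond forms, a carbon-carbon bond breaks, a carbon-oxygen bond breaks and a carbon-carbon double bond becomes a triple bond; the members are steps that start from one molecule, all from a public data set and recomputed here. Membership goes by the changing bonds and by which of them share an atom, not by what else the molecule bears; the largest member has 10 non-hydrogen atoms. The reactant is a single open chain with no ring as drawn. C7 is the imine carbon, joined by a single bond to C8, and C8 carries a double bond to C1, with one hydrogen on each of these two alkene carbons. O5 is the oxygen of the methoxy group, bonded to C1 and to its methyl carbon. Along the chain, O5 and C7 are separated by C1 and C8. C7-O5 forms between these two ends, and C7-C8 and C1-O5 break. At the saddle point C7, C8, C1 and O5 form a ring of four atoms. Two molecules result. In the imidate, C7 bears O5 in place of C8, so that the imine carbon now carries the methyl group, the nitrogen and the methoxy oxygen; in ethyne, C1 and C8 are joined by a triple bond. One level throughout, B3LYP-D3(BJ)/def2-SVP, gas phase, geometries and harmonic frequencies included; in this class one molecule passes through the saddle point; each barrier is taken from the minimum at the reactant end of the path. At absolute zero the vibrations still hold energy, the zero-point energy; its change up to the saddle point corrects the electronic barrier. This step's barrier is 96.5 kcal/mol in electronic energy and 92.6 kcal/mol with zero-point energy: a correction of -3.9 kcal/mol. Among 78 steps of this class the correction runs from -4.2 kcal/mol to -2.4 kcal/mol in four cases of five, with -3.4 kcal/mol as its median; the step told here lies inside that range. With 3.4 kcal/mol taken off, the electronic barrier met the barrier with zero-point energy within 1.0 kcal/mol in at least four of five counted steps; the same serves for a further step of the class. On this step the rule predicts 93.1 kcal/mol, the calculation finds 92.6 kcal/mol, 0.5 kcal/mol away, inside the margin.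

How often such an estimate holds was counted on some computed cases of the class; for further cases it may hold less often.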